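`CC(=O)O/[CH:3]=[CH:1]/[CH:5]=[CH2:6].[CH2:8]=[CH2:4]`

Six atoms carry all the change in this step, and at the saddle point they close into a ring: C3, C1, C5 and C6 from the diene `CC(=O)O/[CH:3]=[CH:1]/[CH:5]=[CH2:6]`, C8 and C4 from ethene `[CH2:8]=[CH2:4]`. Written out, the reaction is `CC(=O)O/[CH:3]=[CH:1]/[CH:5]=[CH2:6].[CH2:8]=[CH2:4]>>CC(=O)O[C@H:3]1[CH:1]=[CH:5][CH2:6][CH2:8][CH2:4]1`. Reading the drawn structures: C6-C8 forms and C3-C4 forms, one new bond at each end of the diene. C6-C5 drops to a single bond, C1-C3 drops to a single bond, and C8-C4 drops to a single bond. C5-C1, drawn single in the diene, rises to a double bond. The acetoxy group stays on C3 throughout, and C3 becomes a stereocentre in the product `CC(=O)O[C@H]1C=CCCC1`, a cyclohexene.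

Note to self on how the numbers were made. The saddle point and the minima on both sides were optimised once, and the other levels are single points on those structures. On conventions, the level is B3LYP-D3(BJ)/def2-SVP in the gas phase and the energies are given in electronic energy, unless something else is named; a barrier is counted from the separated molecules.

Questions I want answered for this one saddle point. How high is the barrier at the level of the geometries? What do the other levels give for it? By how much does each differ from the geometry's own level, and in which direction? What do the three levels give for the reaction energy?

Barriers come before anything else: keeping the structures of the saddle point and of the minima on both sides as B3LYP-D3(BJ)/def2-SVP gave them, the barrier in electronic energy above the separated molecules in the gas phase is 14.4 kcal/mol at B3LYP-D3(BJ)/def2-SVP, 15.1 kcal/mol at PBE0-D3(BJ)/def2-TZVP and 21.3 kcal/mol at ωB97X-D/def2-TZVP.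

Next the reaction energies, in the same order of levels. For the geometry's own level the calculation finds a reaction energy in electronic energy between the separate, relaxed molecules of the two sides at B3LYP-D3(BJ)/def2-SVP in the gas phase that comes to -47.6 kcal/mol. The single points on the same structures yield a reaction energy in electronic energy between the separate, relaxed molecules of the two sides at PBE0-D3(BJ)/def2-TZVP//B3LYP-D3(BJ)/def2-SVP in the gas phase that comes to -51.6 kcal/mol. The remaining entry is a reaction energy in electronic energy between the separate, relaxed molecules of the two sides at ωB97X-D/def2-TZVP//B3LYP-D3(BJ)/def2-SVP in the gas phase that comes to -48.2 kcal/mol.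

Now the shifts of the barrier against the geometry's own level, again in that order. For the one set of single points, going from B3LYP-D3(BJ)/def2-SVP to PBE0-D3(BJ)/def2-TZVP//B3LYP-D3(BJ)/def2-SVP, in electronic energy in the gas phase, moves the barrier, counted from the separated molecules, by 0.6 kcal/mol, which counts as about the same. As for the remaining set of single points, going from B3LYP-D3(BJ)/def2-SVP to ωB97X-D/def2-TZVP//B3LYP-D3(BJ)/def2-SVP, in electronic energy in the gas phase, raises the barrier, counted from the separated molecules, by 6.9 kcal/mol.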